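`[H]/N=[N:8]\[C:2](O)(/C(N)=N\[H])[O:5][CH3:6]`

What does this step do to its bonds, and what should I allow for on its barrier?

C6-N8 has to be made, and C6-O5 and N8-C2 have to be broken, in `[H]/N=[N:8]\[C:2](O)(/C(N)=N\[H])[O:5][CH3:6]>>[H]/N=[N:8]/[CH3:6].[H]/N=C(/N)[C:2](O)=[O:5]`. In this step, as in every member of its class, a carbon-nitrogen bond forms, a carbon-nitrogen bond breaks, a carbon-oxygen bond breaks and a carbon-oxygen single bond becomes a double bond; the members are steps that start from one molecule, all from two public data sets and recomputed here. The sorting looks at the changing bonds and at which of them share an atom, at nothing beyond in the molecule; the members hold up to 10 non-hydrogen atoms.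

Start with the one reactant and its carbon C2. This carbon carries four groups: a hydroxyl group, the methoxy oxygen O5, the diazene nitrogen N8, and an amidine carbon with its amino group and its imine nitrogen. O5 carries the methyl carbon C6, and N8 is double-bonded to another nitrogen that bears a hydrogen. The methyl group passes from O5 to N8: C6-O5 breaks and C6-N8 forms in the same step. N8-C2 breaks as well, which parts the diazene unit from C2. At the saddle point C2, O5, C6 and N8 make a ring of four atoms. C2-O5 rises to a double bond. One molecule gives two: methyldiazene, in which N8 now bears the methyl group, and a carboxylic acid, in which C2 bears the carbonyl oxygen O5, its hydroxyl group and the amidine carbon.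

The geometries come from B3LYP-D3(BJ)/def2-SVP; the barriers, electronic energies in the gas phase, count from the minimum at the reactant end of the path. -0.3 kcal/mol: by so much this step's barrier moves from B3LYP/def2-SVP, 53.6 kcal/mol, to B3LYP-D3(BJ)/def2-SVP, 53.3 kcal/mol. The 128 steps of its class computed alike show -0.9 kcal/mol in the median for that change, eight of ten between -2.0 kcal/mol and -0.4 kcal/mol: this step lies over the upper end of that span. The class moves by -0.9 kcal/mol in the median, by less than its allowance; on a single step the median may help or not; the barrier at B3LYP-D3(BJ)/def2-SVP of a next step computed alike is estimated by its barrier at B3LYP/def2-SVP with the class's median added, give or take 1.1 kcal/mol: of the steps counted, eight of ten or more bear that out. Left as it stands, this step's 53.6 kcal/mol at B3LYP/def2-SVP lies 0.3 kcal/mol from its barrier at B3LYP-D3(BJ)/def2-SVP; the sum with the median, 52.7 kcal/mol, is 0.6 kcal/mol off, within the allowance; for this one step adding the median widens the miss; that allowance is the span's longer side from the median: a step can lie beyond the end nearer the median and within the allowance. This step belongs to the 128 steps counted.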